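`C[SiH2:2][CH2:6][C@@H:4](c1ccc(C#N)cc1)[F:1]>>C[SiH2:2][F:1].N#Cc1ccc([CH:4]=[CH2:6])cc1`

`C[SiH2:2][CH2:6][C@@H:4](c1cccc(F)c1)[F:1]>>C[SiH2:2][F:1].Fc1cccc([CH:4]=[CH2:6])c1`

The two reactions drawn here belong to one class: read from left to right, each is a four-centre beta-elimination of a 2-substituted ethylsilane.

The single change between the two structures is the aryl group on C4: in the 4-cyanophenyl member it is a phenyl ring with a cyano group para to the ring carbon attached to C4, and in the 3-fluorophenyl member it is a phenyl ring with a fluorine meta to that carbon. The aryl group sits directly on a reacting atom, whereas the cyano group and the ring fluorine stand further off, bonded to no reacting atom. Each reactant is a silane whose silicon, Si2, carries two hydrogens, a methyl group and the methylene carbon C6. C6 is bonded to C4, which bears one hydrogen, the fluorine F1 and the aryl ring. In both reactions Si2-F1 forms, while Si2-C6 and C4-F1 break. C6-C4 rises to a double bond. The ring fluorine of the 3-fluorophenyl member stays on its ring and is a separate atom from F1. Both members give methylfluorosilane, with F1 on Si2, and each gives as its second product the styrene that keeps the member's own ring.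

Both members' barriers are counted from the reactant at its lowest located minimum; the level B3LYP-D3(BJ)/def2-SVP and the gas phase apply to every barrier here; no structure is optimised anew for the other kind of energy: geometries and harmonic frequencies are those of B3LYP-D3(BJ)/def2-SVP; at 1.0 kcal/mol or less a gap counts as too close to call; the free energies are for 298.15 K, each molecule taken as an ideal gas at 1 atm.

For the 4-cyanophenyl member the barrier in electronic energy is 35.4 kcal/mol, for the 3-fluorophenyl member it is 32.9 kcal/mol; the gap is 2.5 kcal/mol, and the lower barrier is the 3-fluorophenyl member's.

In free energy, the 4-cyanophenyl member has a barrier of 34.3 kcal/mol and the 3-fluorophenyl member one of 31.0 kcal/mol; the gap is 3.3 kcal/mol, and the lower barrier is the 3-fluorophenyl member's.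

With the change of the kind of energy the 4-cyanophenyl member's barrier moves by -1.1 kcal/mol and the 3-fluorophenyl member's by -1.9 kcal/mol; taken as the 3-fluorophenyl member's barrier less the 4-cyanophenyl member's, the gap is -2.5 kcal/mol in electronic energy and -3.3 kcal/mol in free energy, a move of 0.8 kcal/mol.

Among 187 counted pairs that 146 reactions of the class form, barriers move by 1.3 kcal/mol in the median, gaps by 0.6 kcal/mol, each taken without its sign; in eight of ten pairs the gap moves by 1.2 kcal/mol at most; of the 154 pairs whose gap is called in electronic energy, the order in free energy is the same in 138, the reverse in none and too close to call in 16; this pair is among those counted.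

Where a further pair of the class comes in, what the gap is in electronic energy serves as the estimate in free energy, and eight of ten stay within 1.2 kcal/mol of that; against a gap's 0.6 kcal/mol, a barrier's own median move is 1.3 kcal/mol: twice as much or more; these numbers leave aside how near the harmonic treatment comes to the truth.

This pair's gap moves by 0.8 kcal/mol, within the allowance of 1.2 kcal/mol; the order of the two holds, with the 3-fluorophenyl member the lower in electronic energy as in free energy.

How often such an estimate holds was counted on some computed cases of the class; for further cases it may hold less often.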